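Study notes on one step, read from the drawings outward. In `COC(=O)C[N+:3](=[CH2:5])[O-:7]`, N3 carries the positive formal charge and has three neighbours: C5, a methylene end joined to it by a double bond; O7, which carries the negative formal charge; and a methylene carbon that leads on to the methyl ester group. The ester group sits one carbon away from N3, and none of its bonds is among those drawn as forming. In `COC[CH:4]=[CH2:9]`, C4 and C9 share the double bond. C4 carries the methoxymethyl group, and C9 is a methylene end with only hydrogens on it.

The reaction as drawn is `COC(=O)C[N+:3](=[CH2:5])[O-:7].COC[CH:4]=[CH2:9]>>COC[C@@H:4]1[CH2:5][N:3](CC(=O)OC)[O:7][CH2:9]1`. As drawn, from left to right, this step is a 1,3-dipolar cycloaddition of a nitrone to an alkene.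

Reading the product side: C5 is now bonded to C4, and O7 is bonded to C9, so the drawing pairs the substituted alkene carbon with the carbon end of the three-atom unit. Two bonds form, C5-C4 and O7-C9. C5-N3 drops to a single bond, and so does C4-C9. The ring runs C4, C5, N3, O7, C9 and back to C4, five atoms in all. N3 keeps the side chain with the ester group, C4 keeps the methoxymethyl group, and both formal charges are gone. The transition state on this path is endo, with methoxymethyl as the reference group, and its reacting atoms form a ring of five atoms.

Conventions for these notes: the level is B3LYP-D3(BJ)/def2-SVP in the gas phase, the energies are given in electronic energy and a barrier is counted from the complex of the two partners, unless something else is named. Also, bond orders are Wiberg bond orders in the IAO basis.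

Where does the transition state lie? 51% of the stretch of the path in which the bonds change lies before the transition state. That is the place to read C5-C4 and O7-C9. 51% into the stretch of the path in which the bonds change, the electronic energy at B3LYP-D3(BJ)/def2-SVP in the gas phase stands at 13.3 kcal/mol above the complex of the two partners; C5-C4 is 2.15 Å long (bond order 0.40), O7-C9 is 2.11 Å long (0.37).

How high is the barrier? The calculation gives a barrier of 13.3 kcal/mol above the complex of the two partners, in electronic energy at B3LYP-D3(BJ)/def2-SVP in the gas phase. Beside it stands a barrier of 15.8 kcal/mol above the complex of the two partners, in electronic energy at ωB97M-V/def2-TZVP//B3LYP-D3(BJ)/def2-SVP in the gas phase.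

How far have the bond changes come at the transition state? Judged by how far the bond changes have come at the transition state, 39% on average (under 40% early, over 60% late), the transition state is early; the per cent of the stretch says where it lies on the way, which is another measure. The path has a single stage.

Then C5-C4 and O7-C9 once more. 99% into the stretch of the path in which the bonds change, the electronic energy at B3LYP-D3(BJ)/def2-SVP in the gas phase stands at 16.4 kcal/mol below the complex of the two partners; C5-C4 is 1.60 Å long (bond order 0.94), O7-C9 is 1.57 Å long (0.88). The point at 99% of that stretch is not the path's end: its energy stands 6.4 kcal/mol above the minimum at the product end of the path. The step comes with a reaction energy that comes to -22.8 kcal/mol between the minima at the two ends of the path, in electronic energy at B3LYP-D3(BJ)/def2-SVP in the gas phase.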